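`O=[N+]([O-])c1cccc([C:5]([CH:8]=[C:4]=[O:9])=[O:6])c1.FC(F)(F)[CH:1]=[O:10]`

Two groups sit right beside the atoms that react. The ketone carbon C5 carries a benzene ring with a nitro group meta to it, and the aldehyde carbon C1 carries a trifluoromethyl group and one hydrogen.

The reaction as drawn is `O=[N+]([O-])c1cccc([C:5]([CH:8]=[C:4]=[O:9])=[O:6])c1.FC(F)(F)[CH:1]=[O:10]>>O=[N+]([O-])c1cccc([C:5]2=[CH:8][C:4](=[O:9])[O:10][C@@H:1](C(F)(F)F)[O:6]2)c1`.

On the left stands a ketene joined to an aryl ketone. C4 is the central ketene carbon, double-bonded to both C8 and O9. C8 bears one hydrogen and links C4 to C5, and the ketone oxygen O6 is double-bonded to C5. Read from one end, O6, C5, C8 and C4 make an open chain, with an oxygen at one end and the ketene carbon at the other. The aldehyde brings two atoms of its own, C1 and O10, joined by a double bond. Those two ends of the chain meet the two ends of the aldehyde: O6 bonds to C1, and C4 bonds to O10.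

The product as drawn is a six-membered ring of four carbons and two oxygens. Two bonds form, both between carbon and oxygen, and none breaks outright. Every atom of both molecules ends up in the product, and neither hydrogen changes its carbon. C4 ends up holding O9 by a double bond and O10 by a single one, which makes it an ester carbon. The one carbon-carbon double bond of the ring lies between C5 and C8, with the aryl ring still on C5. C1 ends up with two ring oxygens, its hydrogen and the trifluoromethyl group, so the product has one stereocentre, drawn as a single hand.

Each number in a solvent rests on single points at the gas-phase geometries, in electronic energy at B3LYP-D3(BJ)/def2-SVP, and is set against the gas phase; the barrier is counted from the complex of the two partners; up to 0.5 kcal/mol counts as about the same.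

The calculation gives a barrier of 7.0 kcal/mol in the gas phase.

The conductor-like model raises the barrier by 0.2 kcal/mol in acetonitrile and raises it by 0.1 kcal/mol in toluene: both count as about the same as in the gas phase.

SMD lowers the barrier by 0.1 kcal/mol in acetonitrile and leaves it unchanged to the tenth of a kcal/mol in toluene: both count as about the same as in the gas phase.

For each solvent the two continuum models, the conductor-like one and SMD, give barriers within 0.5 kcal/mol of each other.

By charge is meant the IAO charge.

The labelled atoms are C1 and O10 of the aldehyde and O6, C5, C8, C4 and O9 of the ketene partner; O6-C1 forms, C4-O10 forms, C5-C8 rises to a double bond, O6-C5 drops to a single bond, C8-C4 drops to a single bond and C1-O10 drops to a single bond.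

The labelled atoms bear about as much charge, whatever its sign, at the transition state as at the reactant end of the path.

Of every 100 steps computed alike whose labelled atoms bear about as much charge, signs aside, at the transition state, acetonitrile in the conductor-like model lowers the barrier in 46, leaves it about the same in 36 and raises it in 18: this step is one of the 36 with about the same barrier; in SMD acetonitrile leaves this step's barrier about the same.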